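Look at the groups around the reacting atoms in this reaction: `CC(=O)O[C@@H:4](C)[C:9](=O)[CH:5]=[N+:6]=[N-:7]>>CC(=O)O[C@@H:4](C)[CH:5]=[C:9]=O.[N:6]#[N:7]`. What sits on C4? You find an acetoxy group, attached through its oxygen, then a methyl group and one hydrogen, and the fourth neighbour is C9. C4 is drawn as a stereocentre, with its configuration marked. What is C9? It is a ketone carbon, double-bonded to its oxygen and standing between C4 and C5. And C5? It carries one hydrogen and the diazo group, made up of N6 and N7, with the formal plus charge on N6 and the formal minus charge on N7. The reactant `CC(=O)O[C@@H](C)C(=O)C=[N+]=[N-]` is therefore a diazo ketone with the acetoxy group on the carbon next to its carbonyl.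

As drawn, from left to right, this step is a Wolff rearrangement.

Now read the two sides against each other. On the right stand the ketene `CC(=O)O[C@@H:4](C)[CH:5]=[C:9]=O` and dinitrogen, `[N:6]#[N:7]`. Where has C4 gone? On the left it is bonded to C9, and on the right to C5. So C4-C5 forms and C4-C9 breaks. C4 takes its acetoxy group, its methyl group and its hydrogen along, and it remains a stereocentre in the ketene as drawn. What becomes of the nitrogen atoms? C5-N6 breaks, and N6 and N7 leave as a molecule of their own, joined by a triple bond where the left side shows a double bond. The formal charges are gone from both atoms. And what is left at the other end of the chain? C9-C5, single on the left, rises to a double bond. C9 keeps its oxygen and C5 keeps its hydrogen, which gives the ketene unit, with C9 double-bonded to both of its neighbours. How many bonds form and break, then? One forms and two break, all of them at the five labelled atoms. The acetate carbonyl and the methyl group carry no label and no bond of theirs appears among the changes.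

Counted from the minimum at the reactant end of the path, the energies are electronic, at B3LYP-D3(BJ)/def2-SVP in the gas phase; how far a bond has come is measured by the share made of its change in Wiberg bond order from end to end of the path. The barrier comes to 49.1 kcal/mol, the reaction energy to -26.1 kcal/mol. The saddle point in numbers: C4-C5 2.31 Å (bond order 0.20), C4-C9 1.68 Å (bond order 0.68) and C5-N6 2.25 Å (bond order 0.17). There the three forming and breaking bonds have come 45% of their way on the mean; in its class, 90 steps computed alike, the median is 40% and eight of ten lie between 39% and 41%: this step lies over the upper end of that span. Up to a reaction energy of -23.2 kcal/mol, their median, these steps make up the more downhill half, with saddle points at a median of 40%; the other half at 40%: in this class the two halves do not part clearly; this step is of the more downhill half. Beside two other classes computed alike, from the most downhill on, each with its median reaction energy and the median of how far the bonds have come at its saddle points: 165 steps of the kind a Curtius rearrangement: -47.7 kcal/mol, 35%; this step's own class, 90 steps: -23.2 kcal/mol, 40%; 210 steps of the kind an electrocyclic ring opening of a cyclobutene: -9.5 kcal/mol, 45%. With the geometries unchanged, a better level, ωB97M-V/def2-TZVP, gives this step a barrier of 40.0 kcal/mol. For steps of this kind ωB97M-V/def2-TZVP puts the reaction energy about 10 kcal/mol lower than B3LYP-D3(BJ)/def2-SVP does, which would make it about -36 kcal/mol for this step. At ωB97M-V/def2-TZVP the median reaction energy for this step's class would be about -33 kcal/mol in place of -23.2 kcal/mol. At ωB97M-V/def2-TZVP the median reaction energy for the Curtius rearrangement would be about -56 kcal/mol in place of -47.7 kcal/mol.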